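The bonds to be made and broken are read off the labelled reaction, `COC[N+:7](=[CH2:6])[C-:2](C(C)=O)[C:5](C)=[O:4]>>COC[N:7]1[CH2:6][O:4][C:5](C)=[C:2]1C(C)=O`. The step drawn here, read from left to right, is a ring closure of an acyl azomethine ylide to a 4-oxazoline. C6-O4 forms, and no bond is drawn as broken. N7-C6, a double bond in the reactant, drops to a single bond. C5-O4, the carbonyl bond of one acetyl group, drops to a single bond. C2-C5, a single bond in the reactant, rises to a double bond. The reactant `[CH2:6]=[N+:7](COC)[C-:2](C(C)=O)[C:5](C)=[O:4]` is an open chain with two formal charges: a positive charge on N7 and a negative charge on C2. N7 bears three carbon substituents: the methylene carbon C6, the carbon C2 and a methoxymethyl group. C2 bears N7 and two acetyl groups, and C5 is the carbonyl carbon of one of these. The product `COC[N:7]1[CH2:6][O:4][C:5](C)=[C:2]1C(C)=O` is neutral, with no formal charge on any atom. It holds a five-membered ring of three carbons, one nitrogen and one oxygen. In this ring, C6 is a methylene carbon between N7 and O4, C5 carries a methyl group, and C2 carries the remaining acetyl group. A reaction energy is the difference between the reactant and the product, each at its lowest located minimum; the two levels differ in how the energy is computed, not in the structures: the geometries are those of B3LYP-D3(BJ)/def2-SVP; electronic energies in the gas phase are used throughout. From M06-2X/def2-TZVP to ωB97M-V/def2-TZVP this step's reaction energy goes from -18.6 kcal/mol to -19.5 kcal/mol: the reaction energy shifts by -0.9 kcal/mol. In this class, with 55 steps counted, the shift has its median at -1.2 kcal/mol; -1.5 kcal/mol to -0.7 kcal/mol holds eight of ten; among those counted, this step lies inside that span. For a further step in this class, the class's rule gives that step's reaction energy at ωB97M-V/def2-TZVP as the one at M06-2X/def2-TZVP less 1.2 kcal/mol, with a margin of 0.5 kcal/mol, that span's farthest reach from its median; it is the shift's spread that the margin measures: how near either level comes to the true value is another matter. On this step: -18.6 kcal/mol less 1.2 kcal/mol gives -19.8 kcal/mol; at ωB97M-V/def2-TZVP the calculation gives -19.5 kcal/mol; the two values lie 0.3 kcal/mol apart, inside the margin; the rule aside, 0.9 kcal/mol separates the value at M06-2X/def2-TZVP from the value at ωB97M-V/def2-TZVP.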